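What does the drawing itself commit us to? The step as drawn is `C1CCC(C[CH:4]=[O+:8][BH3-:3])C1>>C1CCC(C[CH2:4][O:8][BH2:3])C1`. As drawn, from left to right, this step is a hydride shift from boron to carbon in the Lewis adduct of a borane and a carbonyl compound. C4 bears one hydrogen and a cyclopentylmethyl group, and it is double-bonded to O8. O8 carries the formal positive charge and links C4 to B3. B3 carries the formal negative charge and three hydrogens, H3 among them. The H3-C4 bond forms, the B3-H3 bond breaks, and C4-O8 drops to a single bond. That much needs no calculation.

What should one expect from these structures alone? The forecaster reasoned that oxygen coordination should make C4 strongly electrophilic and H3 hydridic. It expected the adduct to hold H3 close to C4, so the transfer should be well set up. It expected the cyclopentylmethyl group to dampen C4 slightly, and it expected a barrier above the smallest possible case. The forecaster argued that a genuine boron-oxygen single bond and a new carbon-hydrogen bond should outweigh the lost boron-hydrogen bond and carbon-oxygen pi bond. It expected a neutral product free of the charge separation of the reactant, and it expected the step to run strongly downhill.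

A sceptic asks first what any energy is supposed to mean. Unless something else is named, an energy here is an electronic energy at ωB97M-V/def2-TZVP on geometries from B3LYP-D3(BJ)/def2-SVP in the gas phase, and a barrier is counted from the reactant at its lowest located minimum.

How high is the barrier on those terms? The calculation arrives at a barrier of 14.3 kcal/mol in electronic energy above the reactant at its lowest located minimum at ωB97M-V/def2-TZVP//B3LYP-D3(BJ)/def2-SVP in the gas phase. The blind forecast of 9.0 kcal/mol for the barrier in electronic energy above the reactant at its lowest located minimum at ωB97M-V/def2-TZVP//B3LYP-D3(BJ)/def2-SVP in the gas phase was 5.3 kcal/mol too low.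

From where is the climb counted? The minimum at the reactant end of the path is a starting point of its own, and from it the calculation has a barrier of 14.0 kcal/mol in electronic energy above the minimum at the reactant end of the path at ωB97M-V/def2-TZVP//B3LYP-D3(BJ)/def2-SVP in the gas phase.

What happens if the geometries stay and the method changes? Five levels can be set side by side: the barrier in electronic energy above the reactant at its lowest located minimum in the gas phase, always with the saddle point and the minima on both sides as optimised at B3LYP-D3(BJ)/def2-SVP, comes to 15.9 kcal/mol at B3LYP-D3(BJ)/def2-SVP, 17.1 kcal/mol at B3LYP/6-31G(d), 15.6 kcal/mol at B3LYP-D3(BJ)/def2-TZVP, 15.0 kcal/mol at ωB97X-D/def2-TZVP and 14.3 kcal/mol at ωB97M-V/def2-TZVP.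

How large is each shift against the level that supplied the geometries? For the smallest basis without the dispersion term, set against B3LYP-D3(BJ)/def2-SVP, B3LYP/6-31G(d)//B3LYP-D3(BJ)/def2-SVP raises the barrier, counted from the reactant at its lowest located minimum, by 1.2 kcal/mol, both in electronic energy in the gas phase. For the same functional with the larger basis, set against B3LYP-D3(BJ)/def2-SVP, B3LYP-D3(BJ)/def2-TZVP//B3LYP-D3(BJ)/def2-SVP moves the barrier, counted from the reactant at its lowest located minimum, by 0.3 kcal/mol, which counts as about the same, both in electronic energy in the gas phase. The remaining comparison is with the range-separated functional: set against B3LYP-D3(BJ)/def2-SVP, ωB97X-D/def2-TZVP//B3LYP-D3(BJ)/def2-SVP moves the barrier, counted from the reactant at its lowest located minimum, by 0.9 kcal/mol, which counts as about the same, both in electronic energy in the gas phase.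

Where does the step lead? The path delivers a -35.9 kcal/mol reaction energy in electronic energy between the minima at the two ends of the path at ωB97M-V/def2-TZVP//B3LYP-D3(BJ)/def2-SVP in the gas phase. The calculation also has a -37.6 kcal/mol reaction energy in electronic energy between the separate, relaxed molecules of the two sides at ωB97M-V/def2-TZVP//B3LYP-D3(BJ)/def2-SVP in the gas phase. A further figure is a -35.5 kcal/mol reaction energy in electronic energy between the minima at the two ends of the path at B3LYP-D3(BJ)/def2-SVP in the gas phase. The blind forecast of -38.0 kcal/mol for the reaction energy in electronic energy between the separate, relaxed molecules of the two sides at ωB97M-V/def2-TZVP//B3LYP-D3(BJ)/def2-SVP in the gas phase was 0.4 kcal/mol too low, which counts as a hit.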